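On seeing the structures, the forecaster thought of an insertion of one carbon atom into a single bond, carried out by the molecules alone. The reaction is `[C-:2]#[O+:6].C[O:7][C:8](=O)C#N>>C[O:7][C:2](=[O:6])[C:8](=O)C#N`. As drawn, C8-C2 forms, C2-O7 forms and C8-O7 breaks, so the methoxy oxygen ends on the incoming carbon and the chain carries one further carbonyl group. Partner A is `[C-:2]#[O+:6]`, which bears C2 and O6, and partner B is `C[O:7][C:8](=O)C#N`, which bears O7 and C8.

The forecaster reasoned that C8 would draw the carbon end of partner A toward itself. It reasoned that the opening of the path should look like an addition to a carbonyl carbon. The methoxy oxygen was thought to be able to carry some negative charge while it moves across. The forecaster pictured a three-centre arrangement of C2, C8 and O7, in which partner A would have to give up triple-bond character while the new bonds would still be incomplete. From this the forecaster concluded that the barrier should be very costly. For the geometry, the forecaster expected both C8-C2 and C8-O7 to stand about midway between their end points. It expected the carbon-carbon contact to be somewhat tighter than an ordinary partial bond, since the addition to the carbonyl carbon should run in front. The forecaster assumed a roughly thermoneutral step, so that the transition state should be central.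

The geometry of the saddle point comes before any energy. In the optimised structure, three of the four labelled atoms, C2, C8 and O7, form a ring, and O6 stands outside it. The carbon-carbon contact is found as C8-C2 at 1.59 Å at the transition state, to be set beside C8-C2 at 1.54 Å at the product end of the path. The blind forecast of 1.85 Å for C8-C2 at the transition state was 0.26 Å too long. The bond that has to open is the next question. It starts with C8-O7 at 1.33 Å at the reactant end of the path and the saddle point has C8-O7 at 1.66 Å at the transition state. On this distance, the forecast of 1.90 Å for C8-O7 was 0.24 Å too long. The third side of the ring appears as C2-O7 at 1.86 Å, and the path ends with C2-O7 at 1.32 Å at the product end of the path.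

How much it costs to reach this arrangement needs a convention: the level is ωB97M-V/def2-TZVP//B3LYP-D3(BJ)/def2-SVP in the gas phase and the energies are given in electronic energy, unless something else is named; a barrier is counted from the separated molecules. At the level of the geometry the calculation gives a barrier of 51.8 kcal/mol in electronic energy above the separated molecules at B3LYP-D3(BJ)/def2-SVP in the gas phase. Its division between the two molecules is this: the 0.3 kcal/mol of electronic energy to distort partner A, the 41.1 kcal/mol of electronic energy to distort partner B and the electronic interaction energy of 10.4 kcal/mol between them add up to the barrier of 51.8 kcal/mol in electronic energy above the separated molecules at B3LYP-D3(BJ)/def2-SVP in the gas phase. The single-point energy on the same geometry yields a barrier of 59.4 kcal/mol in electronic energy above the separated molecules at ωB97M-V/def2-TZVP//B3LYP-D3(BJ)/def2-SVP in the gas phase. The blind forecast of 55.0 kcal/mol for the barrier in electronic energy above the separated molecules at ωB97M-V/def2-TZVP//B3LYP-D3(BJ)/def2-SVP in the gas phase was 4.4 kcal/mol too low.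

What remains is how far each bond has come at the saddle point. For this, bond orders are Wiberg bond orders in the IAO basis and charges are IAO charges, at B3LYP-D3(BJ)/def2-SVP. C8-C2 has made 85% of its change in bond order at the transition state, and C8-O7 has made 54% of its change in bond order. C2-O7 has made 36% of its change in bond order. The carbonyl bond of partner A, outside the ring, shows a C2-O6 bond order of 2.26. On average the three forming and breaking bonds stand at 58% of their change in bond order. As to the place of the saddle point between the two ends, the blind forecast that the transition state would be central holds: the transition state is central.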